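The furan `C=C/C=C/[c:8]1o[cH:9][cH:3][cH:4]1` carries a butadienyl chain on C8, next to the ring oxygen, while C9, on the other side of that oxygen, bears hydrogen. The quinone `O=C1C=C(Br)C(=O)[CH:6]=[CH:5]1` has C5 and C6 as its unsubstituted alkene carbons, each with one hydrogen and each next to a carbonyl carbon. The two ends of that alkene differ at one remove: the carbonyl carbon beside C6 is bonded to the carbon that carries bromine, and the carbonyl carbon beside C5 is bonded to a carbon that carries hydrogen. The step joins these two molecules: `C=C/C=C/[c:8]1o[cH:9][cH:3][cH:4]1.O=C1C=C(Br)C(=O)[CH:6]=[CH:5]1>>C=C/C=C/[C@@:8]12O[C@@H:9]([CH:3]=[CH:4]1)[C@@H:6]1C(=O)C(Br)=CC(=O)[C@H:5]21`. The step drawn here, read from left to right, is a Diels-Alder reaction.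

Two bonds form, C8-C5 and C9-C6. C5-C6 drops to a single bond, C8-C4 drops to a single bond, C3-C9 drops to a single bond, and C4-C3 rises to a double bond. The ring oxygen ends up bridging C8 and C9, and the butadienyl chain stays on C8. At the transition state the reacting atoms form a ring of six atoms, and its shape is exo.

How high is the barrier at this one saddle point? From which starting point is it counted, and how far does the figure move when the level of theory changes?

For the energies that now enter, unless something else is named, an energy here is an electronic energy at ωB97M-V/def2-TZVP on geometries from B3LYP-D3(BJ)/def2-SVP in the gas phase and a barrier is counted from the separated molecules. Counted that way, the calculation gives a 14.9 kcal/mol barrier at ωB97M-V/def2-TZVP//B3LYP-D3(BJ)/def2-SVP in the gas phase, in electronic energy, above the separated molecules. From a second starting point the climb to the same saddle point comes out as a 24.6 kcal/mol barrier at ωB97M-V/def2-TZVP//B3LYP-D3(BJ)/def2-SVP in the gas phase, in electronic energy, above the complex of the two partners. How far apart do the two zeros lie on the level used for the geometries? Counted from the complex of the two partners the barrier in electronic energy at B3LYP-D3(BJ)/def2-SVP in the gas phase is 12.2 kcal/mol higher than counted from the separated molecules. Keep basis-set superposition in mind: with a double-zeta basis, partners that sit close use each other's basis functions, so the complex and the saddle point both come out a few kcal/mol too low relative to the separated molecules.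

Now let the structures stay fixed and the zero return to the separated molecules, and change the level alone. One set of structures, the saddle point and the minima on both sides as optimised at B3LYP-D3(BJ)/def2-SVP, gives a barrier in electronic energy above the separated molecules in the gas phase of 11.2 kcal/mol at B3LYP-D3(BJ)/def2-SVP, 16.3 kcal/mol at M06-2X/def2-TZVP, 7.1 kcal/mol at PBE0-D3(BJ)/def2-SVP, 13.0 kcal/mol at ωB97X-D/def2-SVP and 14.9 kcal/mol at ωB97M-V/def2-TZVP. Each level can then be set beside the one that supplied the geometries. With B3LYP-D3(BJ)/def2-SVP as the reference, M06-2X/def2-TZVP//B3LYP-D3(BJ)/def2-SVP gives a barrier, counted from the separated molecules, that is 5.1 kcal/mol higher, in electronic energy in the gas phase, and with B3LYP-D3(BJ)/def2-SVP as the reference, ωB97X-D/def2-SVP//B3LYP-D3(BJ)/def2-SVP gives a barrier, counted from the separated molecules, that is 1.8 kcal/mol higher, in electronic energy in the gas phase. In the other direction, with B3LYP-D3(BJ)/def2-SVP as the reference, PBE0-D3(BJ)/def2-SVP//B3LYP-D3(BJ)/def2-SVP gives a barrier, counted from the separated molecules, that is 4.1 kcal/mol lower, in electronic energy in the gas phase.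

Where does the step lead, once the oxygen bridge is in place? The path ends with an 11.7 kcal/mol reaction energy at B3LYP-D3(BJ)/def2-SVP in the gas phase, in electronic energy, between the minima at the two ends of the path. The same minima carry a 1.1 kcal/mol reaction energy at ωB97M-V/def2-TZVP//B3LYP-D3(BJ)/def2-SVP in the gas phase, in electronic energy, between the minima at the two ends of the path.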